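`COC(OC)[C:1](=[O:10])[CH:3]=[C:4]=[O:8].C1C[C:9](=[O:6])C1`

Two bonds have to be made, O10-C9 and C4-O6, and as drawn no link between two atoms is cut outright; what gets broken is double-bond character. Here is the step as drawn: `COC(OC)[C:1](=[O:10])[CH:3]=[C:4]=[O:8].C1C[C:9](=[O:6])C1>>COC(OC)[C:1]1=[CH:3][C:4](=[O:8])[O:6][C:9]2(CCC2)[O:10]1`.

Going through the atoms for later. In the left-hand molecule C1 carries the dimethoxymethyl group and a carbonyl oxygen, O10, and it is bonded to C3, which bears one hydrogen. C3 is double-bonded to C4, and C4 is double-bonded to O8, so this end is a ketene. The right-hand molecule is cyclobutanone: C9 is its carbonyl carbon and O6 its oxygen. O10 has to reach C9, and O6 has to reach C4. Going round the new ring: C1, C3, C4, O6, C9, O10, back to C1. The left-hand molecule brings O10, C1, C3 and C4 to that ring, the right-hand one brings C9 and O6.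

The drawing also fixes the rest of the bookkeeping. O10-C1 drops to a single bond, C9-O6 drops to a single bond, C3-C4 drops to a single bond, and C1-C3 rises to a double bond. C9 ends up bonded to both O6 and O10, and C3 keeps its hydrogen. The product has a six-membered ring that shares one carbon with the four-membered ring of the ketone.

The step drawn here, read from left to right, is a [4+2] cycloaddition of an alpha-oxoketene with a carbonyl compound to a 1,3-dioxin-4-one.

Conventions for everything below: barriers are counted from the complex of the two partners; unless something else is named they are given in electronic energy, in the gas phase, at B3LYP-D3(BJ)/def2-SVP. And for the bonds: bond orders are Wiberg bond orders in the IAO basis.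

Look at O10 and C9, then at C4 and O6. 25% into the stretch of the path in which the bonds change, the electronic energy at B3LYP-D3(BJ)/def2-SVP in the gas phase stands at 7.7 kcal/mol above the complex of the two partners; O10-C9 is 2.39 Å long (bond order 0.07), C4-O6 is 2.16 Å long (0.16).

Where does the transition state lie? The transition state lies at 46% of the stretch of the path in which the bonds change, and judged by how far the bond changes have come, the transition state is early.

How high does it stand? The calculation finds a barrier in electronic energy above the complex of the two partners at B3LYP-D3(BJ)/def2-SVP in the gas phase that comes to 8.6 kcal/mol. Beside it stands a barrier in electronic energy above the complex of the two partners at ωB97M-V/def2-TZVP//B3LYP-D3(BJ)/def2-SVP in the gas phase that comes to 11.0 kcal/mol. The path has a single stage.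

Look again at O10-C9 and C4-O6. 50% into the stretch of the path in which the bonds change, the electronic energy at B3LYP-D3(BJ)/def2-SVP in the gas phase stands at 8.5 kcal/mol above the complex of the two partners; O10-C9 is 2.16 Å long (bond order 0.19), C4-O6 is 1.86 Å long (0.37). At 50% of that stretch the path is not yet at its end: the energy there lies 26.4 kcal/mol above the minimum at the product end of the path. Next comes a reaction energy in electronic energy between the minima at the two ends of the path at B3LYP-D3(BJ)/def2-SVP in the gas phase that comes to -17.9 kcal/mol.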